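Let us stand with the forecaster at the first glance, with only this drawing on the board: `COc1ccccc1[C:1](=[CH2:7])[CH2:6][S@+:8](C)[CH2-:2]>>COc1ccccc1[C:1]([CH2:7][CH2:2][S:8]C)=[CH2:6]`. As drawn, from left to right, this step is a [2,3]-sigmatropic rearrangement of an allylic sulfonium or ammonium ylide. We read the left side slowly. C2 is a methylene carbon with a formal negative charge, and it is bonded to S8, which carries a formal positive charge and a methyl group. S8 is also bonded to C6, C6 is bonded to C1, and C1 is double-bonded to C7. C1 also carries a benzene ring, and that ring has a methoxy group on the carbon next to the point of attachment. Now we read across to the right side. C7-C2 forms, C6-S8 breaks, C1-C6 rises to a double bond and C7-C1 drops to a single bond. The methyl group stays on sulfur throughout. If we count the reacting atoms C2, S8, C6, C1 and C7, the transition state has a ring of five atoms.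

The forecaster reasoned that the separated charges of the ylide would collapse into a neutral sulfide. It reasoned that the step should therefore release a great deal of energy. The forecaster concluded that the saddle point should sit early. The forecaster expected C6-S8 to be long and loose at that point. The forecaster pictured C7-C2 as long too, with the new carbon-carbon bond still far from formed. It reasoned that the ylide lone pair would already be aligned for overlap with the alkene. The forecaster judged that the intrinsic barrier should be low.

Now we turn to the calculation and take the questions one at a time. It locates a saddle point with a single imaginary frequency of 208i cm-1. We begin with the bond that has to go. The optimised structures have C6-S8 at 2.05 Å at the reactant end of the path and C6-S8 at 2.29 Å at the transition state. The forecast of 2.35 Å for C6-S8 was 0.06 Å too long, which counts as a hit.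

Next we look across the ring at the new bond. The path ends with C7-C2 at 1.53 Å at the product end of the path, and the saddle point itself has C7-C2 at 2.83 Å at the transition state. The forecast of 2.40 Å for C7-C2 was 0.43 Å too short.

Distances are one measure, and our second measure needs a line of definition on the board: the charges are IAO charges and the bond orders are of Wiberg's kind, in the IAO basis, at B3LYP-D3(BJ)/def2-SVP. With that in hand, we read the two main bonds at the saddle point, which carry a bond order of 0.20 for C7-C2 at the transition state and a bond order of 0.41 for C6-S8. The two bonds around C1 have a bond order of 1.25 for C1-C6 and a bond order of 1.66 for C7-C1. The bond from sulfur to the ylide carbon shows a bond order of 1.37 for S8-C2.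

How far has each of the two main bonds come? C7-C2 stands at 14% of its change in bond order, and C6-S8 stands at 32% of its change in bond order. At the transition state, C6-S8 is further along than C7-C2. The motion at the saddle point gives us a second view of the pair: C7-C2 makes up 69% of the stretching of the two forming and breaking bonds in the imaginary mode, and C6-S8 makes up 31% of the stretching of the two forming and breaking bonds in the imaginary mode. On average the two forming and breaking bonds stand at 23% of their change in bond order at the transition state. The blind forecast that the transition state would be early holds: this is an early transition state.

That leaves the energies, which we have kept for the end of the board. For all of them, the level is ωB97M-V/def2-TZVP//B3LYP-D3(BJ)/def2-SVP in the gas phase, the energies are given in electronic energy and a barrier is counted from the reactant at its lowest located minimum, unless something else is named. We take the two ends of the path first, and between them the calculation places a reaction energy of -53.2 kcal/mol between the reactant and the product, each at its lowest located minimum, in electronic energy at ωB97M-V/def2-TZVP//B3LYP-D3(BJ)/def2-SVP in the gas phase. Then we come to the climb itself, and we write the values in a column, one beneath the other: the barrier in electronic energy above the reactant at its lowest located minimum in the gas phase, always with the saddle point and the minima on both sides as optimised at B3LYP-D3(BJ)/def2-SVP, comes to 2.7 kcal/mol at B3LYP-D3(BJ)/def2-SVP, 3.4 kcal/mol at B3LYP/6-31G(d), 5.8 kcal/mol at PBE0-D3(BJ)/def2-TZVP, 5.8 kcal/mol at ωB97X-D/def2-SVP and 6.9 kcal/mol at ωB97M-V/def2-TZVP. The blind forecast of 11.0 kcal/mol for the barrier in electronic energy above the reactant at its lowest located minimum at ωB97M-V/def2-TZVP//B3LYP-D3(BJ)/def2-SVP in the gas phase was 4.1 kcal/mol too high.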